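What could the forecaster see? It had the structures, the bonds that change, the level and the medium. It had no number from the calculation. I start from the same place, with the reaction as drawn: `C=C/[CH:2]=[N+:9](/C)[CH2-:3].N#CC[CH:7]=[CH2:8]>>C=C[C@@H:2]1[N:9](C)[CH2:3][C@H:7](CC#N)[CH2:8]1`. The step drawn here, read from left to right, is a 1,3-dipolar cycloaddition of an azomethine ylide to an alkene. Partner A is `C=C/[CH:2]=[N+:9](\[CH2-:3])C`, which bears C2, C3 and N9, and partner B is `[CH2:8]=[CH:7]CC#N`, which bears C7 and C8.

I read the drawing atom by atom. C2 carries the vinyl group and is double-bonded to N9. N9 carries the methyl group and a formal positive charge. C3 is a methylene end with a formal negative charge, and it is singly bonded to N9. In partner B, C7 and C8 are the two alkene carbons. C7 carries the cyanomethyl group, and C8 is the terminal carbon. Two bonds form: C2-C8 and C3-C7. A ring of five atoms closes, made of C2, N9, C3, C7 and C8. C2-N9 drops to a single bond. C8-C7 drops to a single bond. The vinyl group stays on C2 and the cyanomethyl group stays on C7. The step runs on the exo path. That settles the atoms.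

Now I follow the forecaster's reasoning, one step at a time. The forecaster reasoned that the saturated carbon between the cyano group and C7 would leave that group only a weak pull by induction. It expected an alkene neither strongly electron-poor nor polarized. The forecaster reasoned that this would keep the electronic barrier up. It expected the loss of translational and rotational freedom between two molecules to lift the free-energy barrier further. For the geometry, it expected both new bonds to be partly formed. It expected C2-C8 to be the shorter one because C8 would be the unsubstituted alkene end. It expected C3-C7 to be slightly longer because of the substituent on C7. The forecaster concluded that an unactivated alkene would make the transition state central.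

I leave the forecast there and turn to the calculation. I fix the terms for energies. Unless something else is named, an energy here is a free energy (harmonic, 1 atm) at ωB97M-V/def2-TZVP on geometries from B3LYP-D3(BJ)/def2-SVP in the gas phase and a barrier is counted from the separated molecules.

I take the height of the climb next. The calculation gives a 13.9 kcal/mol barrier in free energy (harmonic, 1 atm) above the separated molecules at ωB97M-V/def2-TZVP//B3LYP-D3(BJ)/def2-SVP in the gas phase. The blind forecast of 25.0 kcal/mol for the barrier in free energy (harmonic, 1 atm) above the separated molecules at ωB97M-V/def2-TZVP//B3LYP-D3(BJ)/def2-SVP in the gas phase came out 11.1 kcal/mol too high.

Where does the step end? The calculated step has a reaction energy that comes to -51.5 kcal/mol in free energy (harmonic, 1 atm) between the separate, relaxed molecules of the two sides at ωB97M-V/def2-TZVP//B3LYP-D3(BJ)/def2-SVP in the gas phase.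

Now the saddle point itself. It carries a single imaginary frequency of 314i cm-1. Of the stretching of the two forming bonds in the imaginary mode, C2-C8 makes up 39%.

What does it cost to reach that shape? The electronic distortion energy of partner B at B3LYP-D3(BJ)/def2-SVP in the gas phase, 6.7 kcal/mol, is smaller than that of partner A, 8.0 kcal/mol. Set against that stands an electronic interaction energy of -17.6 kcal/mol between the two distorted partners at the transition state at B3LYP-D3(BJ)/def2-SVP in the gas phase.

I go to the new bonds one at a time. The optimised structure has a C2-C8 distance of 2.48 Å at the transition state. The forecast of 2.22 Å for C2-C8 came out 0.26 Å too short.

Now the second new bond. The same structure has a C3-C7 distance of 2.36 Å. The forecast of 2.32 Å for C3-C7 came out 0.04 Å too short, which counts as a hit. The forecast that C2-C8 would be the shorter new bond does not hold: it is the longer one at the transition state.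

For scale, the path ends with a C2-C8 distance of 1.55 Å at the product end of the path and a C3-C7 distance of 1.53 Å.

How far have the bonds come? Bond orders are Wiberg bond orders in the IAO basis and charges are IAO charges, at B3LYP-D3(BJ)/def2-SVP. The new bonds show a C2-C8 bond order of 0.25 at the transition state and a C3-C7 bond order of 0.29. The bonds already present in the partners stand at a C2-N9 bond order of 1.27, a C8-C7 bond order of 1.63 and an N9-C3 bond order of 1.32.

I put these on a common scale. C2-C8 has made 24% of its change in bond order, and C3-C7 has made 28% of its change in bond order. At the transition state, C3-C7 and C2-C8 are about equally far along. I note a synchronicity of 0.91 at the transition state. The path has a single stage. On average the two forming bonds stand at 26% of their change in bond order at the transition state. The blind forecast that the transition state would be central does not hold: this is an early transition state.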